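Start at the reactant end, with every bond still as drawn. The molecule is `C=[CH:7][N:4](N)[NH:5][CH:2]=O`. What does the drawing show? N4 carries three things: the vinyl carbon C7, an amino group, and N5. N5 in turn carries a hydrogen and the formyl carbon C2. The atoms C7, N4, N5 and C2 thus stand in a chain, and C7 and C2 are its two ends.

The products are `C=[CH:7][CH:2]=O` and `[H]/[N:5]=[N:4]/N`. What has to happen to get there? The new bond C2-C7 forms and joins the vinyl group to the formyl group. N4-C7 breaks, and N5-C2 breaks, and these two breaks release the nitrogen fragment. N4-N5 rises to a double bond. The reacting atoms C2, C7, N4 and N5 form a ring of four atoms at the transition state.

That leaves several things open, and a drawing answers none of them. Where along the path does the transition state lie? How high is it? Do the two breaking bonds go at the same time, or one after the other? And how complete is each change at the end of the stretch in which the bonds change?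

Two conventions have to be fixed, or the numbers mean nothing. On the energies: unless something else is named, an energy here is an electronic energy at B3LYP-D3(BJ)/def2-SVP in the gas phase, and a barrier is counted from the minimum at the reactant end of the path. On the bookkeeping of bonds: the charges are IAO charges and the bond orders are of Wiberg's kind, in the IAO basis.

Now to the top of the path. What there is to look at in the four-membered ring is the distance between the two carbon ends, and the state of each carbon-nitrogen bond. In the calculation, at 42% of the stretch of the path in which the bonds change the electronic energy at B3LYP-D3(BJ)/def2-SVP in the gas phase is 79.0 kcal/mol above the minimum at the reactant end of the path, with C2-C7 at 1.94 Å (bond order 0.48), N4-C7 at 2.04 Å (0.39), N5-C2 at 1.49 Å (0.88). This point is the saddle point itself, for the transition state comes at 42% of the stretch of the path in which the bonds change.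

How high is that, stated as a barrier? The path's own answer is a 79.0 kcal/mol barrier in electronic energy above the minimum at the reactant end of the path at B3LYP-D3(BJ)/def2-SVP in the gas phase. A sceptic asks whether a second method on the same geometry tells something else, and the single-point energy comes out as an 81.0 kcal/mol barrier in electronic energy above the minimum at the reactant end of the path at ωB97M-V/def2-TZVP//B3LYP-D3(BJ)/def2-SVP in the gas phase.

The next question concerns the two carbon-nitrogen bonds, which stand on opposite sides of the ring. Do they give way as a pair? On the sequence, along the path N4-C7 changes before N5-C2. The new carbon-carbon bond can be held against the same partner: along the path C2-C7 changes before N5-C2.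

What remains is the product end. The things to check there are whether the vinyl and formyl carbons have reached a normal bonding distance, whether C7 is free of N4, and how much still ties C2 to N5. The computed path shows that at 100% of the stretch of the path in which the bonds change the electronic energy at B3LYP-D3(BJ)/def2-SVP in the gas phase is 23.6 kcal/mol above the minimum at the reactant end of the path, with C2-C7 at 1.50 Å (bond order 1.02), N4-C7 at 2.78 Å (0.00), N5-C2 at 2.20 Å (0.17).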